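The groups at the reacting atoms can be read from the drawing of the step, `CC(=O)[C:7](=[O:4])[C:8](C)([OH:6])[CH3:3]>>CC(=O)[C:7]([OH:4])([CH3:3])[C:8](C)=[O:6]`. What changes in this step is this: a carbon-carbon bond forms, a hydrogen-oxygen bond forms, a carbon-carbon bond breaks, a hydrogen-oxygen bond breaks, a carbon-oxygen single bond becomes a double bond and a carbon-oxygen double bond becomes a single bond; the class of this step holds steps that start from one molecule, taken from two public data sets and computed anew, that share one pattern of such changes with it. The class takes in which changing bonds share an atom and leaves out all else in a structure; in size the members go up to 10 non-hydrogen atoms. The reactant is an open chain in which two ketone carbonyls stand side by side, with a tertiary alcohol carbon at one end of the pair. C7 is the carbonyl carbon next to that alcohol carbon: it carries O4 as its doubly bonded oxygen, an acetyl group on one side and C8 on the other. C8 carries the hydroxyl oxygen O6, with H6 on it, and two methyl groups, of which C3 is the one that reacts. O4 and O6 stand on the adjacent carbons C7 and C8. C8-C3 breaks and C3-C7 forms, which carries the methyl group from C8 to C7. O6-H6 breaks and O4-H6 forms, which carries H6 from one oxygen to the other. C8-O6 rises to a double bond and C7-O4 drops to a single bond. At the saddle point the reacting atoms form a ring of six atoms. The product `CC(=O)[C:7]([CH3:3])([OH:4])[C:8](C)=[O:6]` is a tertiary alcohol at C7, which now bears the hydroxyl group, the methyl group C3 and two acetyl groups, one of them new and built on C8. Gas phase, electronic energies, barriers from the minimum at the reactant end of the path; the geometries come from B3LYP-D3(BJ)/def2-SVP. Between B3LYP-D3(BJ)/def2-SVP and ωB97M-V/def2-TZVP this step's barrier moves by +2.4 kcal/mol: from 39.0 kcal/mol to 41.4 kcal/mol. For that change the class's median is +4.3 kcal/mol over 178 steps computed alike; eight of ten lie between +1.9 kcal/mol and +7.0 kcal/mol; this step lies inside that span. For a next step of this class computed alike, add the class's median to its barrier at B3LYP-D3(BJ)/def2-SVP and allow 2.7 kcal/mol either way for the barrier at ωB97M-V/def2-TZVP: the sum lay that near in eight of ten or more of the steps counted. 2.4 kcal/mol is this step's miss with nothing added, 1.9 kcal/mol its miss with the median added (39.0 kcal/mol gives 43.3 kcal/mol, against 41.4 kcal/mol at ωB97M-V/def2-TZVP); the second is within the allowance. This step is one of the 178 steps counted.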